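Student: Which bonds change in this step, and how far does its barrier depend on the way it is calculated?

Tutor: Begin with the groups on the reacting atoms, as they are drawn in `[H]/N=C(/C)[NH:5][C:3](=O)[CH2:2]O>>O[CH3:2].[H]/N=C(/C)[N:5]=[C:3]=O`. What is called its class here: steps of two public data sets, computed anew, whose bonds form, break and change in order between the same elements and in the same pattern as this one's.

The reactant is a small open chain with no ring and no formal charge. N5 carries H5 and stands between two carbons. One of these is C3, a carbonyl carbon. The other is the carbon of an imine group, which also bears a methyl group and whose nitrogen carries a hydrogen. C3 carries its carbonyl oxygen, N5 and C2. C2 is a methylene carbon with a hydroxyl group on it, so the neighbour of C3 on that side is a hydroxymethyl group.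

One molecule goes in and two come out, and every change lies among C2, C3, N5 and H5. N5-H5 breaks, so the nitrogen gives up its hydrogen. C2-C3 breaks too, and this cuts the hydroxymethyl group away from the carbonyl carbon. C2-H5 forms, so the hydrogen that stood on nitrogen comes to stand on carbon. N5-C3 rises to a double bond. The carbonyl oxygen stays drawn with its double bond to C3, and the imine group and the methyl group stay as they were. At the saddle point the reacting atoms form a ring of four atoms: C2, C3, N5 and H5.

The products are methanol, in which C2 now bears the former H5, and an isocyanate, in which C3 bears just N5 and the oxygen, each through a double bond.

Gas phase, electronic energies, barriers from the minimum at the reactant end of the path; the geometries come from B3LYP-D3(BJ)/def2-SVP. This step's barrier reads 84.5 kcal/mol at B3LYP/def2-SVP and 84.6 kcal/mol at B3LYP-D3(BJ)/def2-SVP, a move by +0.1 kcal/mol. For that change the class's median is 0.0 kcal/mol over 175 steps computed alike; eight of ten lie between -0.5 kcal/mol and +0.6 kcal/mol; this step lies inside that span. A small median move, 0.0 kcal/mol: what counts on a next step of this class computed alike is the allowance, 0.6 kcal/mol around the barrier at B3LYP/def2-SVP with the median added: it held in eight of ten or more of these steps. This step's own sum, 84.5 kcal/mol, misses its barrier at B3LYP-D3(BJ)/def2-SVP by 0.1 kcal/mol: within the allowance; taken as it is, the barrier at B3LYP/def2-SVP misses that at B3LYP-D3(BJ)/def2-SVP by 0.1 kcal/mol; this step is one of the 175 steps counted.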